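At the reactant end of the path stands `Nc1c[nH]c(N)c1`, a five-membered ring of four carbons and one nitrogen that carries two amino groups. With the labels of the reacting atoms it reads `N[c:8]1[cH:5][c:1](N)[nH][cH:3]1`. C1 bears one amino group and is joined to the ring nitrogen and to C5. C8 bears the other amino group and lies between C5 and C3. C3 carries a hydrogen and is the second neighbour of the ring nitrogen. C1 and C3 are thus the two carbons that flank the nitrogen, and in the reactant there is no bond between them.

The product is `N[C:8]1=[CH:5][C@@:1]2(N)N[C@@H:3]12`. Here C1-C3 forms, and the drawn consequences can be read directly. The new bond cuts the five-membered ring into two fused rings: a three-membered ring of C1, C3 and the nitrogen, and a four-membered ring of C1, C5, C8 and C3. In the drawn product C1 and C3 are both saturated stereocentres, and the one double bond among the ring carbons is drawn between C8 and C5. The reacting atoms C1 and C3 at the transition state form a ring of three atoms with the bridging nitrogen.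

Several questions are open for a case of this type. How long is the C1-C3 contact where the bond changes set in, and what is the energy there? Where on the path does the transition state lie? Does the reorganisation take place in a single event or in separate ones? How high is the barrier, and does a second functional give a different figure?

Two conventions are needed for what comes next. On energies, what follows is electronic energy at B3LYP-D3(BJ)/def2-SVP in the gas phase wherever nothing else is named, with each barrier counted from the minimum at the reactant end of the path. On bonding, the bond orders are of Wiberg's kind, in the IAO basis.

The thing to look at in the molecule at the beginning of the stretch is the separation of the two carbons that flank the nitrogen. The calculation gives that at 1% of the stretch of the path in which the bonds change the electronic energy at B3LYP-D3(BJ)/def2-SVP in the gas phase is 77.7 kcal/mol above the minimum at the reactant end of the path, with C1-C3 at 2.11 Å (bond order 0.17).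

The next matter is the position of the saddle point and of the new bond's own progress. According to the calculation, the transition state comes at 47% of the stretch of the path in which the bonds change, and C1-C3 reaches half of its change at 46% of that stretch. As a classification, judged by how far the bond changes have come, the transition state is central. On the question of sequence, along the path the bonds change in one stage.

The height of the saddle point can now be given. For the path itself the calculation gives a barrier in electronic energy above the minimum at the reactant end of the path at B3LYP-D3(BJ)/def2-SVP in the gas phase that comes to 83.7 kcal/mol. A single-point evaluation on the same geometries gives a barrier in electronic energy above the minimum at the reactant end of the path at ωB97M-V/def2-TZVP//B3LYP-D3(BJ)/def2-SVP in the gas phase that comes to 81.0 kcal/mol. Nothing on rates is provided by these calculations.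

Beyond the saddle point the quantity to watch remains the C1-C3 distance, now together with the energy on the product side. Toward the close of the stretch the calculation finds that at 96% of the stretch of the path in which the bonds change the electronic energy at B3LYP-D3(BJ)/def2-SVP in the gas phase is 74.9 kcal/mol above the minimum at the reactant end of the path, with C1-C3 at 1.54 Å (bond order 0.85).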